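`C[C@@:7]1([CH:4]=O)[CH:6]=[CH:8][CH:5]=[C:1]1Cl>>C[C:7]1=[C:1](Cl)[CH:5]=[CH:8][C@H:6]1[CH:4]=O`

`C[C@:7]1([CH:4]=O)[CH:6]=[CH:8][CH:5]=[C:1]1c1ccc([N+](=O)[O-])cc1>>C[C:7]1=[C:1](c2ccc([N+](=O)[O-])cc2)[CH:5]=[CH:8][C@@H:6]1[CH:4]=O`

One class holds both reactions shown: taken from left to right as drawn, either one is a [1,5]-sigmatropic shift of an acyl group around a cyclopentadiene ring.

Both reactions start from a five-membered carbon ring and end in one, and in both the ring carries a methyl group, an aldehyde group and one further group. On the left-hand side of each reaction stands a cyclopentadiene whose ring carbon C7 bears the methyl group and also the aldehyde group, bonded through the aldehyde carbon C4. On the right-hand side stands an isomer of that molecule: the methyl group is still on C7, and C4 is bonded to the neighbouring ring carbon C6, which also bears a hydrogen.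

Laying the two sides next to each other, C4-C6 forms and C4-C7 breaks. In the ring, C7-C1 rises to a double bond and C8-C5 rises to a double bond. C6-C8 drops to a single bond and C5-C1 drops to a single bond.

The one group that differs is the one on C1: a chlorine atom in the chloro member, and a benzene ring with a nitro group opposite the point of attachment in the 4-nitrophenyl member. It stands on C1 on both sides. That puts it directly on an atom whose ring bonds change, though C1 is neither end of the bonds to C4. On the left-hand side the group is next to C7, the carbon bearing the aldehyde group. On the right-hand side it is two ring bonds from C6, the carbon bearing that group there.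

What is compared throughout is the electronic reaction energy in the gas phase; both reaction energies are defined alike: the difference between the reactant and the product, each at its lowest located minimum, with the left-hand side subtracted; the structures of reactants and products were optimised once, at B3LYP-D3(BJ)/def2-SVP, and both levels use them; which member has the lower, that is the more negative, reaction energy is said only for differences above 1.0 kcal/mol.

At B3LYP-D3(BJ)/def2-SVP, -1.4 kcal/mol is computed as the reaction energy of the chloro member, 1.4 kcal/mol as that of the 4-nitrophenyl member, so that the chloro member lies 2.8 kcal/mol lower.

At ωB97M-V/def2-TZVP the reaction energy of the chloro member is -1.6 kcal/mol and that of the 4-nitrophenyl member 0.4 kcal/mol; the difference comes to 2.0 kcal/mol, and the lower value belongs to the chloro member.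

Subtracting the chloro member's reaction energy from the 4-nitrophenyl member's gives the energy of a formal exchange: the 4-nitrophenyl member's reaction forwards, the chloro member's backwards.

Putting ωB97M-V/def2-TZVP in place of B3LYP-D3(BJ)/def2-SVP shifts the chloro member's reaction energy by -0.2 kcal/mol and the 4-nitrophenyl member's by -1.0 kcal/mol; the difference was +2.8 kcal/mol and becomes +2.0 kcal/mol: a change of 0.8 kcal/mol.

For 155 pairs from 129 reactions of the class, this change of level shifts a reaction energy by 0.6 kcal/mol and the difference within a pair by 0.3 kcal/mol, median sizes; in eight pairs out of ten the difference changes by at most 0.7 kcal/mol; ranking is possible at B3LYP-D3(BJ)/def2-SVP for 78 pairs: at ωB97M-V/def2-TZVP the ranking comes out the same in 60, opposite in none, too close to call in 18; this pair was itself counted.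

In the case of one more pair from this class, take the difference at ωB97M-V/def2-TZVP to be its value at B3LYP-D3(BJ)/def2-SVP: within 0.7 kcal/mol of that value eight times out of ten; in 60 of the 78 ranked pairs the lower member stays the same; one reaction energy alone shifts by 0.6 kcal/mol in the median, at least double the 0.3 kcal/mol of a difference; whether either level is right in itself, these counts do not say.

This pair's own difference changes by 0.8 kcal/mol between the two settings, outside the rule's 0.7 kcal/mol; and the chloro member keeps the lower reaction energy from B3LYP-D3(BJ)/def2-SVP to ωB97M-V/def2-TZVP.

How often such an estimate holds was counted on some computed cases of the class; for further cases it may hold less often.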